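How far does this step's barrier shift between two kinds of calculation, and what margin belongs on a next step of its kind?

Begin with the groups on and next to the reacting atoms, in the reaction as drawn: `C[C:1](N[O:7][CH2:2]C)=[O:5]>>C[C@@:1]1([O:5][CH2:2]C)N[O:7]1`. A class here gathers steps in which the same bonds change; in this step two carbon-oxygen bonds form, a carbon-oxygen bond breaks and a carbon-oxygen double bond becomes a single bond; its fellow members are steps that start from one molecule, from two public data sets, recomputed here. Membership goes by the changing bonds and by which of them share an atom, not by what else the molecule bears; the largest member has 10 non-hydrogen atoms.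

The reactant is an acetamide whose nitrogen bears one hydrogen and an ethoxy group. C1 is the carbonyl carbon: it carries a methyl group, the double bond to O5 and the bond to that nitrogen. O5 has no other neighbour. The ethoxy oxygen is O7, bonded to the nitrogen and to C2, the methylene end of the ethyl group. C1 and O7 are not bonded in the reactant; the nitrogen stands between them.

Now the changes. The C2-O7 bond breaks. The C2-O5 bond forms, which places the ethyl group on O5. The C1-O5 bond drops to a single bond, and the C1-O7 bond forms. At the saddle point, the reacting atoms C1, O5, C2 and O7 make up a ring of four atoms.

What is new in the product is a three-membered ring of C1, the nitrogen and O7, with an ethoxy group on C1 through O5.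

Gas phase, electronic energies, barriers from the minimum at the reactant end of the path; the geometries come from B3LYP-D3(BJ)/def2-SVP. Between B3LYP/def2-SVP and B3LYP-D3(BJ)/def2-SVP this step's barrier moves by -0.8 kcal/mol: from 94.1 kcal/mol to 93.3 kcal/mol. In its class, 72 steps computed alike, the same change comes to -0.2 kcal/mol in the median and to between -0.8 kcal/mol and +0.4 kcal/mol in eight of ten: this step lies at the lower edge of that span. In the median the class hardly moves, by -0.2 kcal/mol: what matters is the allowance; for a next step computed alike expect the barrier at B3LYP-D3(BJ)/def2-SVP within 0.6 kcal/mol of its barrier at B3LYP/def2-SVP plus the class's median: eight of ten or more of the counted steps lay inside. If nothing is added, this step's barrier at B3LYP/def2-SVP is 0.8 kcal/mol off the one at B3LYP-D3(BJ)/def2-SVP; with the median added the sum reads 93.9 kcal/mol and misses by 0.6 kcal/mol: within the allowance. This step is itself among the 72 steps counted.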